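Student: When these two small molecules join, what happens along the way, and where does the top of the climb lie?

Tutor: Let us begin with what the drawings show. The first partner is `[NH2+]=[CH:9][NH:1][O-:5]`. Its carbon C9 bears one hydrogen, is drawn with a double bond to a positively charged nitrogen that carries two hydrogens, and has a single bond to N1. N1 carries one hydrogen and the oxygen O5, which is drawn with a negative charge. The second partner is `N[CH:7]=O`. Its carbon C7 bears an amino group, a doubly bonded oxygen and the hydrogen H7. The product is `N[C:7](=O)[CH:9](N)[NH:1][OH:5]`. In it C7 is joined to C9, the former H7 sits on O5, and the nitrogen that was drawn charged is now a plain amino group on C9.

From the two drawings we read the bonds that change. C9-C7 forms. O5-H7 forms. C7-H7 breaks. The atoms C9, N1, O5, H7 and C7 lie in a loop, and at the transition state the reacting atoms form a ring of five atoms.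

That leaves open questions. How many stages does the path have? Where on it does the transition state lie? How far has the new carbon-carbon bond come there, set against the move of the hydrogen? And how high is the barrier?

Two conventions are needed before we walk the path. On the energies, energies are given in electronic energy at B3LYP-D3(BJ)/def2-SVP in the gas phase, unless something else is named, and a barrier is counted from the complex of the two partners. On the bonds, by bond order is meant the Wiberg bond order in the IAO basis, by charge the IAO charge.

Now look at the hydrogen H7 between its old carbon and its new oxygen, and at the gap between the two carbons. In the calculation, at 24% of the stretch of the path in which the bonds change the electronic energy at B3LYP-D3(BJ)/def2-SVP in the gas phase is 16.0 kcal/mol above the complex of the two partners, with C9-C7 at 2.46 Å (bond order 0.07), O5-H7 at 1.56 Å (0.14), C7-H7 at 1.13 Å (0.77).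

The next thing to ask is where each bond passes its midpoint. For the new bond to oxygen, O5-H7 is half changed at 41% of the stretch of the path in which the bonds change. For the old bond to carbon, C7-H7 is half changed at 42% of that stretch. For the bond between the two carbons, C9-C7 is half changed at 60% of that stretch.

Where does the top of the climb stand among these marks? On the computed path, the transition state comes at 44% of that stretch. As to its character, judged by how far the bond changes have come, the transition state is central.

Which of the changes has come further at that place? For the new bond to oxygen and the carbon-carbon bond, at the transition state, C9-C7 is less advanced than O5-H7. For the breaking bond, at the transition state, C9-C7 is less advanced than C7-H7. On the number of stages, the path has a single stage.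

Now go to the product end and look again at the same three distances: where H7 rests, and how close C7 has come to C9. There, at 99% of the stretch of the path in which the bonds change the electronic energy at B3LYP-D3(BJ)/def2-SVP in the gas phase is 5.7 kcal/mol above the complex of the two partners, with C9-C7 at 1.79 Å (bond order 0.77), O5-H7 at 0.98 Å (0.84), C7-H7 at 2.12 Å (0.03).

What remains is the height of the climb. The optimised saddle point stands for a 28.8 kcal/mol barrier in electronic energy above the complex of the two partners at B3LYP-D3(BJ)/def2-SVP in the gas phase. Energies on the same geometries with the second method yield a 29.3 kcal/mol barrier in electronic energy above the complex of the two partners at ωB97M-V/def2-TZVP//B3LYP-D3(BJ)/def2-SVP in the gas phase.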